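The fused bicyclic ring and the difluorophenyl ring stay whole across this step, and the piperazine, the amide and the nitrofuran keep all their bonds: `c1(c[cH:8][c:6](-[c:10]2[cH:2]c3c(c(ncn3)N3CCN(CC3)C(c3oc(cc3)[N+]([O-])=O)=O)c[c:7]2[Cl:9])[c:4](c1)[F:5])F`. The moving bond, C6-C10, joins the fused bicyclic ring to the difluorophenyl ring. The step is a biaryl-type turn through the plane. Of the four atoms beside the axis, C8 bears a hydrogen, C4 bears a fluorine, C2 bears a hydrogen and C7 bears a chlorine. Going through the plane brings C4 past C2 and C8 past C7. Behind both geometries and energies stands a neural network potential, OrbMol v2. A forecast was drawn from the structure alone.

The forecaster, seeing only the drawing and the motion, first picked out the real ortho substituents, chlorine on C7 and fluorine on C4, with bare hydrogens on C2 and C8. The flat form in question looked like the kinder of the available arrangements, because it set each halogen opposite a hydrogen instead of pressing the halogens together. Even so, both sides of the bond seemed congested, and the chief cost was taken to be the large chlorine forced against H8, with bond angles splaying for relief. Fluorine against H2 was counted as a lesser penalty, the atom being small and the contact faintly attractive. These charges were added to the ordinary cost of flattening a plain biaryl, whose conjugation was already counted in that baseline. The piperazine and the nitrofuran amide were set aside as too remote to do more than tune the conjugation slightly. At the start the forecaster pictured the rings strongly twisted, past the plain biaryl angle under the push of the ortho atoms, yet short of perpendicular, as some conjugation survived.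

The potential stands in for ωB97M-V/def2-TZVPD. At the top the twist about C6-C10 comes to 2°; it is about 60° at the outset and about 55° at the finish. The guess of 58° for the twist at the start was about 2° too narrow. The torsion angle C4-C6-C10-C7 measures -175° at the top. At the top C6-C10 stands at 1.50 Å; it is 1.48 Å at the outset and 1.48 Å at the finish. The angle C6-C10-C7 moves from 122° through 126° at the top to 122°. Where C4 passes C2, the nearest approach is F5···H2 at 1.94 Å. Where C8 passes C7, the nearest approach is H8···Cl9 at 2.23 Å. Values are gas-phase electronic energy, measured from the starting form, if nothing else is said. The calculation puts the step at a barrier of 11.5 kcal/mol in electronic energy. One starting conformer underlies the barrier. The guess for the barrier in electronic energy, 7.5 kcal/mol, came out 4.0 kcal/mol too low. End minus start is 0.5 kcal/mol in electronic energy, too little to call one the lower. Thermal corrections give 12.8 kcal/mol as the free energy of activation at 298 K (low modes after Grimme), and in free energy at 298 K the end lies at 1.5 kcal/mol against the start. Only this passage was computed, not the one that brings C4 past C7.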